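`C[Se@:9](=[O:8])[C:4](C)(C(C(F)F)C(F)F)[CH3:3]`

The selenium atom Se9 is drawn with a methyl group, a double bond to O8 and a single bond to C4. C4 bears a methyl group, the methyl carbon C3 and a carbon that carries two difluoromethyl groups. Three carbons next to C4 carry hydrogen, and the drawing takes H3 from C3. The four fluorine atoms sit on the two difluoromethyl carbons, each of which stands two bonds from C4, and neither of these carbons takes part in the drawn bond changes. The reaction as drawn is `C[Se@:9](=[O:8])[C:4](C)(C(C(F)F)C(F)F)[CH3:3]>>C[Se:9][OH:8].C[C:4](C(C(F)F)C(F)F)=[CH2:3]`.

As drawn, from left to right, this step is a selenoxide syn elimination.

Three drawn bonds are at stake. H3 leaves C3, so H3-C3 breaks; H3 is taken up by O8, so H3-O8 forms; and C4-Se9 breaks. The selenium fragment keeps its methyl group and O8, which now bears the former H3, and O8-Se9 drops to a single bond. The carbon fragment keeps both difluoromethyl groups, and C3-C4 rises to a double bond.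

For the energies in this discussion, unless the sentence names something else, read every energy as electronic energy at B3LYP-D3(BJ)/def2-SVP in the gas phase and every barrier as measured from the minimum at the reactant end of the path. For the bonds, bond orders are Wiberg bond orders in the IAO basis. The atoms to look at are H3 with its partners C3 and O8, and Se9 on C4. 1% of the way along the stretch of the path in which the bonds change, the electronic energy at B3LYP-D3(BJ)/def2-SVP in the gas phase lies 3.4 kcal/mol above the minimum at the reactant end of the path; H3-O8 measures 2.06 Å (bond order 0.05), H3-C3 measures 1.11 Å (0.90), C4-Se9 measures 2.20 Å (0.72).

Where does the transition state lie? The transition state is reached at 54% of the stretch of the path in which the bonds change. How high does it stand? The calculation gives a 14.4 kcal/mol barrier at B3LYP-D3(BJ)/def2-SVP in the gas phase, in electronic energy, above the minimum at the reactant end of the path. A second evaluation of the same climb yields a 22.9 kcal/mol barrier at ωB97M-V/def2-TZVP//B3LYP-D3(BJ)/def2-SVP in the gas phase, in electronic energy, above the minimum at the reactant end of the path.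

Do H3-C3 and H3-O8 change together or one after the other? Along the path H3-C3 and H3-O8 change together. How far has each of the two come at the transition state? H3-C3 and H3-O8 are about equally far along at the transition state. And how does C4-Se9 stand there beside H3-C3? At the transition state, C4-Se9 and H3-C3 are about equally far along. Along the path the bonds change in one stage.

The view now returns to H3, with C3 and O8, and to Se9 on C4, at the close of the stretch. 100% of the way along the stretch of the path in which the bonds change, the electronic energy at B3LYP-D3(BJ)/def2-SVP in the gas phase lies 2.6 kcal/mol below the minimum at the reactant end of the path; H3-O8 measures 0.98 Å (bond order 0.80), H3-C3 measures 1.96 Å (0.07), C4-Se9 measures 2.95 Å (0.07).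

The point at 100% of that stretch is not the path's end: its energy stands 9.0 kcal/mol above the minimum at the product end of the path. The calculation assigns the step a -11.6 kcal/mol reaction energy at B3LYP-D3(BJ)/def2-SVP in the gas phase, in electronic energy, between the minima at the two ends of the path.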